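A: The forecaster had the structures, the bonds that change, the level and the medium. Every number from the calculation stayed hidden from it.

B: Then begin where it began. What was the step on the page?

A: Here it is as drawn: `C=[CH:8]/[N:4]=[N:3]\[NH:6]C>>C=[CH:8][NH:6]C.[N:4]#[N:3]`.

B: Read that drawing for me, atom by atom.

A: C8 belongs to a vinyl group and is bonded to N4. N4 has a double bond to N3, N3 is bonded to N6, and N6 bears a hydrogen and a methyl group. On the right, N6 is bonded to C8, and N3 and N4 have left as dinitrogen. So one bond forms, N6-C8, and two break, C8-N4 and N6-N3. The methyl group stays on N6 and the vinyl group keeps its double bond. The reacting atoms make a ring of four atoms at the transition state: C8, N4, N3 and N6.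

B: What did the forecaster make of the climb?

A: The forecaster reasoned that the tight ring would make the step costly. It expected two bonds to the nitrogen fragment to break with only one new bond forming. The forecaster argued that dinitrogen would be an excellent leaving group. Help from the vinyl group should also keep the barrier down.

B: And the two breaking bonds?

A: Both were expected to be clearly stretched at the transition state. The forecaster expected N6-N3 to stretch somewhat less than C8-N4, since it thought N6-N3 the weaker single bond, but that inference was mistaken, as a weaker bond usually stretches more readily.

B: What overall look of the transition state did that lead to?

A: The forecaster pictured a roughly synchronous ring of four atoms. It reasoned that both breaking bonds would be partly gone and that dinitrogen would still be unformed. That should place the transition state centrally along the path.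

B: Now the calculation. On what footing do its energies stand?

A: What follows is electronic energy at M06-2X/def2-TZVP on geometries from B3LYP-D3(BJ)/def2-SVP in the gas phase wherever nothing else is named, with each barrier counted from the minimum at the reactant end of the path.

B: What separates the two ends of the step?

A: The step comes with a -63.4 kcal/mol reaction energy in electronic energy between the minima at the two ends of the path at M06-2X/def2-TZVP//B3LYP-D3(BJ)/def2-SVP in the gas phase.

B: And how high is the climb to the transition state?

A: The calculation arrives at a barrier in electronic energy above the minimum at the reactant end of the path at M06-2X/def2-TZVP//B3LYP-D3(BJ)/def2-SVP in the gas phase that comes to 60.5 kcal/mol. The blind forecast of 37.0 kcal/mol for the barrier in electronic energy above the minimum at the reactant end of the path at M06-2X/def2-TZVP//B3LYP-D3(BJ)/def2-SVP in the gas phase was 23.5 kcal/mol too low.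

B: What marks the structure at the top?

A: That structure has a single imaginary frequency of 834i cm-1.

B: How far does C8-N4 stretch to reach it?

A: The optimised structures give a C8-N4 distance of 1.41 Å at the reactant end of the path and a C8-N4 distance of 1.70 Å at the transition state. The forecast of 2.05 Å for C8-N4 was 0.35 Å too long.

B: And the other breaking bond?

A: Here the structures show an N6-N3 distance of 1.34 Å at the reactant end of the path and an N6-N3 distance of 1.78 Å at the transition state. The forecast of 1.95 Å for N6-N3 was 0.17 Å too long. The guess that N6-N3 would stretch less than C8-N4 did not hold.

B: What of the bond that forms?

A: The calculation places an N6-C8 distance of 1.88 Å at the transition state and an N6-C8 distance of 1.38 Å at the product end of the path. N6-C8 at the transition state, 1.88 Å, is longer than C8-N4, 1.70 Å.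

B: Distances alone leave the electrons out. What do the bond orders add?

A: The charges are IAO charges and the bond orders are of Wiberg's kind, in the IAO basis, at B3LYP-D3(BJ)/def2-SVP. The transition state carries N6-C8 with a bond order of 0.55 at the transition state, C8-N4 with a bond order of 0.66 and N6-N3 with a bond order of 0.66. The bond order of C8-N4 at the transition state, 0.66, and that of N6-N3, 0.66, are about the same. The nitrogen pair shows N3-N4 with a bond order of 2.26 at the transition state.

B: Does charge move on the two atoms of the new bond?

A: For C8, the path gives a charge of -0.08 e on C8 at the reactant end of the path and a charge of 0.02 e on C8 at the transition state. For N6, it gives a charge of -0.21 e on N6 at the reactant end of the path and a charge of -0.27 e on N6 at the transition state.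

B: How far has each bond come by the transition state?

A: N6-C8 has made 47% of its change in bond order. C8-N4 has made 41% of its change in bond order. N6-N3 has made 47% of its change in bond order. N6-N3 and N6-C8 are about equally far along at the transition state, and the calculation assigns a synchronicity of 0.96 at the transition state.

B: How does the whole path run?

A: The path runs in two stages through a single transition state, with no minimum between them. Along the path N6-C8 and C8-N4 change together.

B: Where on the path does the transition state stand?

A: The three forming and breaking bonds have made 45% of their change in bond order on average at the transition state. The blind forecast that the transition state would be central holds: the transition state is central.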